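`Fc1cccc([NH2+:9][BH3-:1])c1.C/[CH:3]=[N:2]/C`

Two bonds have to be made, H9-N2 and H1-C3, and two have to be broken, H9-N9 and B1-H1, in the reaction `Fc1cccc([NH2+:9][BH3-:1])c1.C/[CH:3]=[N:2]/C>>Fc1cccc([NH:9][BH2:1])c1.C[CH2:3][NH:2]C`. The step drawn here, read from left to right, is a transfer of two hydrogens from an amine borane to an imine. In the amine borane, N9 carries a formal positive charge and B1 a formal negative one. N9 bears H9, a second hydrogen and a benzene ring with a fluorine atom meta to N9, and B1 bears H1 and two further hydrogens. In the imine, C3 bears a methyl group and one hydrogen, N2 bears a methyl group and no hydrogen, and C3-N2 is drawn as a double bond. H1 passes from B1 to C3, and H9 passes from N9 to N2. C3-N2 drops to a single bond. The imine side ends as an amine in which N2 bears the former H9, a methyl group and C3, and C3 bears the former H1, its original hydrogen and a methyl group. The other product is an aminoborane: N9 bears one hydrogen and the ring, B1 bears two hydrogens, and neither atom carries a formal charge. Both levels are run on one set of geometries, from B3LYP-D3(BJ)/def2-SVP; reaction energies are differences between the separate, relaxed molecules of the two sides; the comparison is of electronic energies in the gas phase. This step's reaction energy is -31.7 kcal/mol at M06-2X/def2-TZVP and -29.9 kcal/mol at ωB97M-V/def2-TZVP: the reaction energy shifts by +1.8 kcal/mol. For this class (127 counted steps), the median shift is +1.2 kcal/mol, with eight of ten between +0.8 kcal/mol and +1.6 kcal/mol; this step is among those counted and lies over that span. On a further step of the class, its reaction energy at M06-2X/def2-TZVP plus 1.2 kcal/mol stands for the one at ωB97M-V/def2-TZVP, with a margin of 0.4 kcal/mol, as far as that span reaches from the median; such a margin covers the move from one level to the other and says nothing of the error left at the second. This step by the rule: -31.7 kcal/mol plus 1.2 kcal/mol comes to -30.5 kcal/mol; at ωB97M-V/def2-TZVP the calculation gives -29.9 kcal/mol, a gap of 0.6 kcal/mol, outside the margin.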